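`c1cc(-[c:4]2[c:10]([O:2][CH2:13][CH:9]=[CH2:3])[cH:6][cH:8][cH:5][cH:12]2)co1`

What can the drawing be trusted for? C4 is a ring carbon of the benzene ring, and it carries the furyl group. Its neighbour C10 carries O2, and O2 carries the allyl chain, running from C13 through C9 to C3, the methylene end. The reaction as drawn is `c1cc(-[c:4]2[c:10]([O:2][CH2:13][CH:9]=[CH2:3])[cH:6][cH:8][cH:5][cH:12]2)co1>>c1cc([C@:4]2([CH2:3][CH:9]=[CH2:13])[C:10](=[O:2])[CH:6]=[CH:8][CH:5]=[CH:12]2)co1`. As drawn, from left to right, this step is a Claisen-type [3,3]-sigmatropic rearrangement of an allyl vinyl or allyl aryl ether, sulfide or amine.

Read the two sides against each other. C4-C3 forms and O2-C13 breaks. C10-O2 rises to a double bond, C13-C9 rises to a double bond, and C9-C3 drops to a single bond. C4 ends up carrying both the furyl group and the allyl chain.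

What should one make of that before any calculation? The forecaster reasoned that both bond changes would pass through a single saddle point with no intermediate. It reasoned that the breaking of O2-C13 should run slightly ahead of the forming of C4-C3. The forecaster argued that C4-C3 would lag because forming it would cost the ring its stabilization at a carbon already bearing the furyl group. The forecaster judged that the transition state would be central. The forecaster reasoned that the substituted ring carbon would add to the barrier of such a step.

Those are claims, and each one needs testing. What follows is electronic energy at B3LYP-D3(BJ)/def2-SVP in the gas phase wherever nothing else is named, with each barrier counted from the minimum at the reactant end of the path; charges are IAO charges and bond orders are Wiberg bond orders in the IAO basis.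

Look at C4-C3 and O2-C13: how long are they at the opening point of the stretch? 1% into the stretch of the path in which the bonds change, the electronic energy at B3LYP-D3(BJ)/def2-SVP in the gas phase stands at 10.2 kcal/mol above the minimum at the reactant end of the path; C4-C3 is 2.72 Å long (bond order 0.03), O2-C13 is 1.54 Å long (0.85).

How many stages does the path have? The blind forecast that the path would run in one stage holds: the path runs in one stage.

Where does the transition state lie? The transition state lies at 55% of the stretch of the path in which the bonds change. The blind forecast that the transition state would be central holds: the two forming and breaking bonds have made 56% of their change in bond order at the transition state, on average: by that measure (under 40% early, over 60% late) it is central; where it lies on the way, in per cent of the stretch, is another measure.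

How high is that saddle point? The climb comes out as a barrier of 37.7 kcal/mol in electronic energy above the minimum at the reactant end of the path at ωB97M-V/def2-TZVP//B3LYP-D3(BJ)/def2-SVP in the gas phase. Along the path itself the figure is a barrier of 31.0 kcal/mol in electronic energy above the minimum at the reactant end of the path at B3LYP-D3(BJ)/def2-SVP in the gas phase. The blind forecast of 34.0 kcal/mol for the barrier in electronic energy above the minimum at the reactant end of the path at B3LYP-D3(BJ)/def2-SVP in the gas phase lies 3.0 kcal/mol over the calculated value.

Which of the two bonds moves sooner, O2-C13 or C4-C3? The blind forecast that O2-C13 would change before C4-C3 along the path holds: along the path O2-C13 changes before C4-C3. Pin that down by the midpoints of the two bonds: O2-C13 is half changed at 32% of the stretch of the path in which the bonds change, and C4-C3 is half changed at 68% of that stretch. And at the saddle point itself? At the transition state, O2-C13 is further along than C4-C3.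

What do C4-C3 and O2-C13 measure at the far point of the stretch? 96% into the stretch of the path in which the bonds change, the electronic energy at B3LYP-D3(BJ)/def2-SVP in the gas phase stands at 21.3 kcal/mol above the minimum at the reactant end of the path; C4-C3 is 1.71 Å long (bond order 0.80), O2-C13 is 2.65 Å long (0.03).

Even so, the point at 96% of that stretch is not the path's end: its energy stands 5.3 kcal/mol above the minimum at the product end of the path. The calculation gives a reaction energy of 16.0 kcal/mol in electronic energy between the minima at the two ends of the path at B3LYP-D3(BJ)/def2-SVP in the gas phase.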